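`CN1C=Nc2[nH]cnc2[C@@H]1[N:4](CCC[CH2:3][Br:2])Cc1ccccc1`

The bonds to watch are N4-C3 and C3-Br2 in `CN1C=Nc2[nH]cnc2[C@@H]1[N:4](CCC[CH2:3][Br:2])Cc1ccccc1>>CN1C=Nc2[nH]cnc2[C@@H]1[N+:4]1(Cc2ccccc2)CCC[CH2:3]1.[Br-:2]`. N4-C3 forms and C3-Br2 breaks, and these are the only two bonds that change. In kind, the step is a displacement of bromide by an amine of the same chain, which closes a ring.

What sits on the reacting atoms? In the reactant, N4 carries three groups: a benzyl group, the four-carbon chain that finishes in C3, and a ring carbon of the fused heterocycle. C3 is a methylene end, bonded to Br2 and to the next carbon of that chain.

What does the product side look like? The cation holds a new five-membered ring. N4 has four bonds to carbon there and bears a formal positive charge, and Br2 stands alone as bromide.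

How long are the two bonds in each picture? The bond to be broken shows a C3-Br2 separation of 1.95 Å at the path's reactant end. The saddle structure, the one picture in which both bonds are changing, has 2.04 Å for N4-C3 and 2.48 Å for C3-Br2 at the saddle. The new bond comes to an N4-C3 distance of 1.51 Å at the product end of the path.

How much of each bond is present at the transition state? Here the bond orders are Wiberg values, computed with GFN2-xTB. The structure shows an N4-C3 bond order of 0.32 in the transition structure, next to a C3-Br2 bond order of 0.56.

How high does the barrier lie, and where does the step finish? The geometries and energies were taken from OrbMol v2, which is a neural network potential. On energies, gas-phase electronic energy is meant, counted from the starting minimum, where nothing else is named. The climb comes out as a 24.4 kcal/mol barrier. The step closes with a reaction energy of 2.6 kcal/mol, from the first minimum to the last, with the products still together as an ion pair. The path began from one initial conformer. The potential was built to copy ωB97M-V in def2-TZVPD. The uphill reaction energy belongs to the gas phase. A polar solvent stabilises the ammonium and bromide ions, and there such a ring closure runs downhill.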